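`CCC[CH:2]=[O+:1][BH-:5](C)C`

Boron B5 bears two methyl groups and the hydrogen H5, and it is bonded to the oxygen O1. O1 is double-bonded to C2, which bears a propyl chain and one hydrogen. Boron carries a formal negative charge and oxygen a formal positive charge. The step as drawn is `CCC[CH:2]=[O+:1][BH-:5](C)C>>CCC[CH2:2][O:1][B:5](C)C`. The step drawn here, read from left to right, is a hydride shift from boron to carbon in the Lewis adduct of a borane and a carbonyl compound. The H5-C2 bond forms, the B5-H5 bond breaks and C2-O1 drops to a single bond. The product carries no formal charges.

The forecaster reasoned that anionic boron would deliver H5 to cationic carbon with the charge already polarised in the right direction. The forecaster assumed that the atoms were already held close and that the geometric constraint would be mild. It reasoned that the shift would come easily. The forecaster reasoned that a strong carbon-hydrogen bond and a very strong boron-oxygen bond should outweigh the lost boron-hydrogen bond and carbon-oxygen pi bond. It expected the end of the charge separation to make the step still more favourable.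

What follows is electronic energy at ωB97M-V/def2-TZVP on geometries from B3LYP-D3(BJ)/def2-SVP in the gas phase wherever nothing else is named, with each barrier counted from the reactant at its lowest located minimum. The shift of H5 from B5 to C2 meets an 11.6 kcal/mol barrier in electronic energy above the reactant at its lowest located minimum at ωB97M-V/def2-TZVP//B3LYP-D3(BJ)/def2-SVP in the gas phase. The blind forecast of 8.0 kcal/mol for the barrier in electronic energy above the reactant at its lowest located minimum at ωB97M-V/def2-TZVP//B3LYP-D3(BJ)/def2-SVP in the gas phase came out 3.6 kcal/mol too low.

The same saddle point can be quoted in other kinds of energy. The next kind gives a 10.7 kcal/mol barrier in electronic energy with zero-point energy above the reactant at its lowest located minimum at ωB97M-V/def2-TZVP//B3LYP-D3(BJ)/def2-SVP in the gas phase. Going from electronic energy to electronic energy with zero-point energy at B3LYP-D3(BJ)/def2-SVP in the gas phase moves the barrier, counted from the reactant at its lowest located minimum, by 0.9 kcal/mol, which counts as about the same. The enthalpy of activation is the enthalpy difference between the saddle point and the reactant, which takes in zero-point energy and thermal terms at constant pressure. For that quantity the calculation has a 10.3 kcal/mol barrier in enthalpy above the reactant at its lowest located minimum at ωB97M-V/def2-TZVP//B3LYP-D3(BJ)/def2-SVP in the gas phase. Going from electronic energy to enthalpy at B3LYP-D3(BJ)/def2-SVP in the gas phase lowers the barrier, counted from the reactant at its lowest located minimum, by 1.3 kcal/mol. Free energy brings an 11.9 kcal/mol barrier in free energy (harmonic, 1 atm) above the reactant at its lowest located minimum at ωB97M-V/def2-TZVP//B3LYP-D3(BJ)/def2-SVP in the gas phase. With the low modes treated after Grimme, the climb comes out as an 11.4 kcal/mol barrier in free energy (low modes after Grimme, 1 atm) above the reactant at its lowest located minimum at ωB97M-V/def2-TZVP//B3LYP-D3(BJ)/def2-SVP in the gas phase. A change of standard state gives an 11.9 kcal/mol barrier in free energy (harmonic, 1 M) above the reactant at its lowest located minimum at ωB97M-V/def2-TZVP//B3LYP-D3(BJ)/def2-SVP in the gas phase and an 11.4 kcal/mol barrier in free energy (low modes after Grimme, 1 M) above the reactant at its lowest located minimum at ωB97M-V/def2-TZVP//B3LYP-D3(BJ)/def2-SVP in the gas phase.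

Turning from kinds of energy to levels of theory, the barrier in electronic energy above the reactant at its lowest located minimum in the gas phase, always with the saddle point and the minima on both sides as optimised at B3LYP-D3(BJ)/def2-SVP, comes to 12.1 kcal/mol at B3LYP-D3(BJ)/def2-SVP, 11.6 kcal/mol at M06-2X/def2-TZVP, 11.0 kcal/mol at PBE0-D3(BJ)/def2-SVP, 11.5 kcal/mol at ωB97X-D/6-311+G(d,p) and 11.6 kcal/mol at ωB97M-V/def2-TZVP. Each other level can be held against the level of the geometry. In the first comparison, set against B3LYP-D3(BJ)/def2-SVP, M06-2X/def2-TZVP//B3LYP-D3(BJ)/def2-SVP moves the barrier, counted from the reactant at its lowest located minimum, by 0.5 kcal/mol, which counts as about the same, both in electronic energy in the gas phase. In the second, set against B3LYP-D3(BJ)/def2-SVP, PBE0-D3(BJ)/def2-SVP//B3LYP-D3(BJ)/def2-SVP lowers the barrier, counted from the reactant at its lowest located minimum, by 1.1 kcal/mol, both in electronic energy in the gas phase. In the third, set against B3LYP-D3(BJ)/def2-SVP, ωB97X-D/6-311+G(d,p)//B3LYP-D3(BJ)/def2-SVP moves the barrier, counted from the reactant at its lowest located minimum, by 0.6 kcal/mol, which counts as about the same, both in electronic energy in the gas phase.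

The step ends in `CCCCOB(C)C`. The path has a reaction energy of -44.3 kcal/mol in electronic energy between the minima at the two ends of the path at ωB97M-V/def2-TZVP//B3LYP-D3(BJ)/def2-SVP in the gas phase. The same path shows a reaction energy of -44.4 kcal/mol in electronic energy between the minima at the two ends of the path at B3LYP-D3(BJ)/def2-SVP in the gas phase. The two sides have a reaction energy of -44.7 kcal/mol in electronic energy between the separate, relaxed molecules of the two sides at ωB97M-V/def2-TZVP//B3LYP-D3(BJ)/def2-SVP in the gas phase. The blind forecast of -38.0 kcal/mol for the reaction energy in electronic energy between the separate, relaxed molecules of the two sides at ωB97M-V/def2-TZVP//B3LYP-D3(BJ)/def2-SVP in the gas phase came out 6.7 kcal/mol too high.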